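Let us start with the groups at the reacting atoms in this drawing: `CCC[N+:8](=[CH2:6])[C-:5](C(C)=O)[C:1](C)=[O:3]>>CCC[N:8]1[CH2:6][O:3][C:1](C)=[C:5]1C(C)=O`. The step drawn here, read from left to right, is a ring closure of an acyl azomethine ylide to a 4-oxazoline. What do you find at C5? It carries the formal negative charge and two acetyl groups, and it is bonded to N8. One of those acetyl groups is the reacting one: its carbonyl carbon is C1, which bears a methyl group, and its carbonyl oxygen is O3. And at N8? That nitrogen carries the formal positive charge and a propyl group, and a double bond joins it to C6, a methylene end with two hydrogens. Now turn to the right-hand side. The product is a neutral molecule with a five-membered ring, running N8, C6, O3, C1, C5 and back to N8. Which bond is new? C6-O3 forms, between the methylene end and the carbonyl oxygen. Which bond is gone? As drawn, none breaks. What you see instead is a change of bond order: N8-C6 drops to a single bond, C1-O3 drops to a single bond, and C5-C1 rises to a double bond. The formal charges on N8 and C5 are gone on the right. Each reaction energy is taken between the reactant and the product, each at its lowest located minimum; the geometries come from B3LYP-D3(BJ)/def2-SVP and stay the same at both levels; electronic energies in the gas phase are used throughout. At B3LYP/def2-SVP this step's reaction energy is -12.7 kcal/mol; at B3LYP-D3(BJ)/def2-SVP it is -10.7 kcal/mol; that is a shift of +2.0 kcal/mol. For this class (55 counted steps), the shift has a median of +1.0 kcal/mol, eight of ten from +0.4 kcal/mol to +1.7 kcal/mol; this step is among those counted and lies over that span. On a further step of the class, add 1.0 kcal/mol to its reaction energy at B3LYP/def2-SVP to estimate the one at B3LYP-D3(BJ)/def2-SVP, allowing 0.7 kcal/mol, as far as that span reaches from the median; what the margin covers is the shift's spread among the counted steps, not the error of either level; in this class the margin exceeds half of the median shift (0.7 kcal/mol against 1.0 kcal/mol): eight of ten counted steps shift the same way, by anything from +0.4 kcal/mol to +1.7 kcal/mol, so the rule gives the direction rather than the size. On this step: -12.7 kcal/mol plus 1.0 kcal/mol gives -11.7 kcal/mol; the calculation at B3LYP-D3(BJ)/def2-SVP has -10.7 kcal/mol; the two values lie 1.0 kcal/mol apart, outside the margin; if the 1.0 kcal/mol is left out, the gap comes to 2.0 kcal/mol.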